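`C[O:9][C@H:8](O)/[CH:7]=[O+:1]\[O-:6]`

A: Start with the bonds. C8-O6 forms, C7-O9 forms, and C8-O9 breaks. The whole step is `C[O:9][C@H:8](O)/[CH:7]=[O+:1]\[O-:6]>>C[O:9][CH:7]1[O:1][O:6][CH:8]1O`.

B: Read that off the reactant for me.

A: In `C[O:9][C@H:8](O)/[CH:7]=[O+:1]\[O-:6]` the terminal oxygen O6 carries the negative formal charge and O1 the positive one. O1 is doubly bonded to C7, and C7 is bonded to C8. C8 holds the hydroxyl group and the methoxy oxygen O9.

B: And O6 ends on C8, the carbon that already bears two oxygens?

A: Yes. O9 leaves C8 with its methyl group and ends on the neighbouring carbon, C7. C7-O1 drops to a single bond.

B: So the product is cyclic.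

A: `COC1OOC1O` has a ring of four atoms: two carbons and two oxygens. The methoxy group and the hydroxyl group now stand on different carbons, and the formal charges are gone.

B: Where do the geometries come from?

A: The saddle point and the minima on both sides were optimised at B3LYP-D3(BJ)/def2-SVP. The two other levels are single points on those structures.

B: Then the open questions. How high is the barrier at the level of the geometries? What do the two other levels give for it? What reaction energy goes with each? By how much does each other level differ from the first?

A: The convention comes ahead of any number: energies are given in electronic energy at B3LYP-D3(BJ)/def2-SVP in the gas phase, unless something else is named, and a barrier is counted from the minimum at the reactant end of the path.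

B: Barriers, then.

A: For this methoxy shift with ring closure, the barrier in electronic energy above the minimum at the reactant end of the path in the gas phase, always with the saddle point and the minima on both sides as optimised at B3LYP-D3(BJ)/def2-SVP, comes to 41.6 kcal/mol at B3LYP-D3(BJ)/def2-SVP, 41.1 kcal/mol at B3LYP/def2-SVP and 43.1 kcal/mol at M06-2X/def2-TZVP.

B: Now the reaction energies, in the same order of levels.

A: At the level of the geometries the calculation finds a -24.0 kcal/mol reaction energy in electronic energy between the minima at the two ends of the path at B3LYP-D3(BJ)/def2-SVP in the gas phase. Next comes a -25.1 kcal/mol reaction energy in electronic energy between the minima at the two ends of the path at B3LYP/def2-SVP//B3LYP-D3(BJ)/def2-SVP in the gas phase. The third value is a -27.9 kcal/mol reaction energy in electronic energy between the minima at the two ends of the path at M06-2X/def2-TZVP//B3LYP-D3(BJ)/def2-SVP in the gas phase.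

B: That leaves the shifts in the barrier.

A: For the second level, set against B3LYP-D3(BJ)/def2-SVP, B3LYP/def2-SVP//B3LYP-D3(BJ)/def2-SVP moves the barrier, counted from the minimum at the reactant end of the path, by 0.4 kcal/mol, which counts as about the same, both in electronic energy in the gas phase.

B: And the third?

A: There, set against B3LYP-D3(BJ)/def2-SVP, M06-2X/def2-TZVP//B3LYP-D3(BJ)/def2-SVP raises the barrier, counted from the minimum at the reactant end of the path, by 1.5 kcal/mol, both in electronic energy in the gas phase.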